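Let us put the step on the board: `O=c1[nH]c(=O)c[n:1]n1CCCCOc1ccc(-c2[nH]nnn2)cc1.Fc1ccc([CH2:8][Br:3])cc1>>C(CCOc1ccc(cc1)-c1nnn[nH]1)Cn1[n+:1]([CH2:8]c2ccc(F)cc2)cc([nH]c1=O)=O.[Br-:3]`. We look at N1 as drawn. It sits in a six-membered ring, bonded to a ring carbon that bears one hydrogen and to the ring nitrogen that carries the four-carbon chain. Each of these two neighbours has a carbonyl carbon beside it. The chain runs through an oxygen to a benzene ring with a tetrazole on it, and no atom out there is labelled as reacting. On the other partner, C8 holds two hydrogens, Br3 and a para-fluorophenyl ring. The fluorine stands on the ring carbon opposite the one bearing C8, so it is not next to a reacting atom.

In kind, the step is a displacement of halide from an alkyl halide by the ring nitrogen of a pyridine-type heteroarene.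

One bond forms, N1-C8, and one breaks, C8-Br3. In the product N1 carries a positive formal charge and Br3 stands alone as bromide. We have four open questions on the board: how long are these two bonds at the saddle point, how much bond does each have there, which partner gives up charge, and what is the barrier?

We take the lengths now. The two drawn sides give us C8-Br3 at 1.96 Å at the path's reactant end and N1-C8 at 1.52 Å at the product end of the path. What do the two bonds look like at the transition state? We find 1.84 Å for N1-C8 and 2.74 Å for C8-Br3 in the transition state.

How much bond does each of them have in that picture? For this question, GFN2-xTB gave charges and Wiberg bond orders. We read a bond order of 0.51 for N1-C8 in the transition state and a bond order of 0.26 for C8-Br3.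

Which partner gives up charge, and which takes it up? In the calculation, the substrate has given up charge at the transition state, and the fluorobenzyl bromide has taken up charge at the transition state.

Now the height of the step: the measure is gas-phase free energy (298 K, 1 atm, Grimme's treatment of low modes), from the separate molecules, if nothing else is said. The structures and energies rest on OrbMol v2, which is a neural network potential. On the board we now write a barrier that comes to 51.2 kcal/mol. A single starting conformer stands behind the barrier. The potential was trained to match ωB97M-V/def2-TZVPD.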